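The forecaster was given the structures, the list of bonds that change, the level, the medium and the question, and it saw no number from the calculation. So, structures first. The step as drawn is `COC/[C:6](C)=[S+:1]/[O-:2].COC(=O)[CH:9]=[CH2:7]>>COC[C@:6]1(C)[S:1][O:2][CH2:7][C@@H:9]1C(=O)OC`. The step drawn here, read from left to right, is a 1,3-dipolar cycloaddition of a sulfine (a thiocarbonyl oxide) to an alkene. Partner A is `COC/[C:6](C)=[S+:1]/[O-:2]`, which bears S1, O2 and C6, and partner B is `[CH2:7]=[CH:9]C(=O)OC`, which bears C7 and C9.

Reading the drawing: in partner A, C6 carries a methyl group and a methoxymethyl group and is double-bonded to S1. S1 has the formal plus charge and O2 the formal minus charge. In partner B, C9 carries the ester group and C7 is the methylene end of the double bond. Two bonds form, C6-C9 and O2-C7. C6-S1 drops to a single bond, and C9-C7 drops to a single bond. The drawn product is a five-membered ring that runs C6, S1, O2, C7, C9 and back to C6.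

From these structures the forecaster reasoned that O2 would reach for C7, the unsubstituted end of partner B. It reasoned that C6 would have to build a quaternary centre by bonding to the ester-bearing C9, and it expected that contact to stay the longer of the two at the transition state. For the barrier, the forecaster assumed that the alkene would be electron-poor and the dipole nucleophilic. It reasoned that the cost of turning two molecules into one should then come on top of the electronic barrier. On position, the forecaster reasoned that both forming bonds would still be long relative to their final lengths and that the dipole would be only partly bent. It concluded that the transition state would be central.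

Now the calculation, going through the same questions one at a time. The saddle point has a single imaginary frequency of 428i cm-1, and the path runs in one stage.

Distances next. The product end of the path has C6-C9 at 1.56 Å at the product end of the path, and the saddle point has C6-C9 at 2.36 Å at the transition state. The forecast of 2.40 Å for C6-C9 came out 0.04 Å too long, which counts as a hit. On the oxygen side, the ring closes with O2-C7 at 1.42 Å at the product end of the path, and the saddle point has O2-C7 at 1.95 Å at the transition state. The forecast of 2.02 Å for O2-C7 came out 0.07 Å too long, which counts as a hit.

Then the bond orders, where the charges are IAO charges and the bond orders are of Wiberg's kind, in the IAO basis, at B3LYP-D3(BJ)/def2-SVP. The two new bonds show a bond order of 0.30 for C6-C9 at the transition state and a bond order of 0.46 for O2-C7. The three old bonds show a bond order of 1.30 for C6-S1, a bond order of 1.42 for C9-C7 and a bond order of 1.09 for S1-O2. C6-C9 has covered 31% of the way to its product bond order, and O2-C7 has covered 46% of the way to its product bond order. The two forming bonds have made 39% of their change in bond order on average. The blind forecast that the transition state would be central does not hold: the transition state is early.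

Back to the imaginary mode for a moment: C6-C9 makes up 46% of the stretching of the two forming bonds in the imaginary mode, and O2-C7 makes up 54% of the stretching of the two forming bonds in the imaginary mode. As for charge flow between the partners, partner A has given up 0.04 e of charge at the transition state, and partner B has taken up 0.04 e of charge at the transition state.

Now the energies, where energies are given in free energy (low modes after Grimme, 1 atm) at ωB97M-V/def2-TZVP//B3LYP-D3(BJ)/def2-SVP in the gas phase, unless something else is named, and a barrier is counted from the separated molecules. Between the two ends of the step the calculation has a reaction energy of -13.4 kcal/mol in free energy (low modes after Grimme, 1 atm) between the separate, relaxed molecules of the two sides at ωB97M-V/def2-TZVP//B3LYP-D3(BJ)/def2-SVP in the gas phase. On the electronic side, the 18.9 kcal/mol of electronic energy to distort partner A, the 9.5 kcal/mol of electronic energy to distort partner B and the electronic interaction energy of -23.2 kcal/mol between them add up to the barrier of 5.2 kcal/mol in electronic energy above the separated molecules at B3LYP-D3(BJ)/def2-SVP in the gas phase. With the saddle point and the minima on both sides kept as optimised at B3LYP-D3(BJ)/def2-SVP, the barrier in free energy (low modes after Grimme, 1 atm) above the separated molecules in the gas phase comes to 21.6 kcal/mol at B3LYP-D3(BJ)/def2-SVP, 34.3 kcal/mol at B3LYP/6-31G(d), 26.6 kcal/mol at M06-2X/6-311+G(d,p), 38.3 kcal/mol at ωB97X-D/def2-TZVP and 34.1 kcal/mol at ωB97M-V/def2-TZVP. The blind forecast of 26.5 kcal/mol for the barrier in free energy (low modes after Grimme, 1 atm) above the separated molecules at ωB97M-V/def2-TZVP//B3LYP-D3(BJ)/def2-SVP in the gas phase came out 7.6 kcal/mol too low.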